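`C=[C:2]1C[N:7]1/[CH:4]=[N:9]/C`

Student: Which bonds change in this step, how high is its barrier, and how far does that number differ from level to level?

Tutor: Start with the ring of reacting atoms at the saddle point: it has four atoms, C2, N7, C4 and N9. The reaction as drawn is `C=[C:2]1C[N:7]1/[CH:4]=[N:9]/C>>C=[C:2]1C[N:7]=[CH:4][N:9]1C`. Read the left side atom by atom. C2, N7 and a methylene carbon form a three-membered ring, and C2 also carries an exocyclic methylene group. N7 bears a side chain in which C4 is double-bonded to N9, and N9 carries a methyl group. On the right side the ring has five members: C2, the ring methylene carbon, N7, C4 and N9.

So N9-C2 forms and C2-N7 breaks. In the same step C4-N7 rises to a double bond and N9-C4 drops to a single bond.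

The saddle point and the minima on both sides were optimised at B3LYP-D3(BJ)/def2-SVP, and every other level here is a single point on those structures. How high does the saddle point stand at each level? And how far does each single point lie from the level of the geometry?

The level is B3LYP-D3(BJ)/def2-SVP in the gas phase and the energies are given in electronic energy, unless something else is named; a barrier is counted from the minimum at the reactant end of the path. The step has a barrier of 47.3 kcal/mol in electronic energy above the minimum at the reactant end of the path at B3LYP-D3(BJ)/def2-SVP in the gas phase. The next single point gives a barrier of 48.3 kcal/mol in electronic energy above the minimum at the reactant end of the path at B3LYP/def2-SVP//B3LYP-D3(BJ)/def2-SVP in the gas phase. Two levels remain, and they share a basis set. The first of them gives a barrier of 52.5 kcal/mol in electronic energy above the minimum at the reactant end of the path at M06-2X/def2-TZVP//B3LYP-D3(BJ)/def2-SVP in the gas phase. The second gives a barrier of 48.8 kcal/mol in electronic energy above the minimum at the reactant end of the path at ωB97M-V/def2-TZVP//B3LYP-D3(BJ)/def2-SVP in the gas phase.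

Now take the two ends of the path, in the same order of levels. The calculation assigns the step a reaction energy of -43.6 kcal/mol in electronic energy between the minima at the two ends of the path at B3LYP-D3(BJ)/def2-SVP in the gas phase. Next stands a reaction energy of -41.8 kcal/mol in electronic energy between the minima at the two ends of the path at B3LYP/def2-SVP//B3LYP-D3(BJ)/def2-SVP in the gas phase. The pair with the shared basis set gives a reaction energy of -41.2 kcal/mol in electronic energy between the minima at the two ends of the path at M06-2X/def2-TZVP//B3LYP-D3(BJ)/def2-SVP in the gas phase and a reaction energy of -43.6 kcal/mol in electronic energy between the minima at the two ends of the path at ωB97M-V/def2-TZVP//B3LYP-D3(BJ)/def2-SVP in the gas phase.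

Back to the saddle point, with each single point set against the level of the geometry. Going from B3LYP-D3(BJ)/def2-SVP to B3LYP/def2-SVP//B3LYP-D3(BJ)/def2-SVP, in electronic energy in the gas phase, raises the barrier, counted from the minimum at the reactant end of the path, by 1.1 kcal/mol. Next, going from B3LYP-D3(BJ)/def2-SVP to M06-2X/def2-TZVP//B3LYP-D3(BJ)/def2-SVP, in electronic energy in the gas phase, raises the barrier, counted from the minimum at the reactant end of the path, by 5.2 kcal/mol. Finally, going from B3LYP-D3(BJ)/def2-SVP to ωB97M-V/def2-TZVP//B3LYP-D3(BJ)/def2-SVP, in electronic energy in the gas phase, raises the barrier, counted from the minimum at the reactant end of the path, by 1.5 kcal/mol.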